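Start with what you can read off the drawing. `C[c:9]1[n:10][cH:4][cH:5][n:11][n:8]1` is a six-membered ring with three nitrogens. C9 carries the methyl group and stands between N8 and N10. C5 carries one hydrogen and has N11 beside it, and C4 links it to N10. In `[CH2:2]=[CH:3]OC(=O)OC` the oxygen of the carbonate group sits on C3, and C2 is the bare methylene end. Which bonds must form? Two of them, C9-C2 and C5-C3, and C2-C3 drops to a single bond. In `COC(=O)O[C@H:3]1[CH2:2][C@:9]2(C)[N:10]=[CH:4][C@H:5]1[N:11]=[N:8]2` N8 and N11 are joined by a double bond, and so are N10 and C4.

What would you predict from the structures alone? The forecaster reasoned, mistakenly, that two nitrogen neighbours would make C9 the most electrophilic ring carbon, which in this triazine is C4. The forecaster expected the oxygen lone pair to push electron density onto C2. C9-C2 should therefore change before C5-C3. One would then expect a single stage with no intermediate. The transition state should be central. The forecaster expected the carbonate group to weaken the push from the oxygen and to raise the barrier. The methyl group on C9 should raise it a little further. The forecaster judged the ring electron-poor enough to keep the step accessible. From all this the forecaster guessed a figure for the barrier.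

Now turn to the calculation, and settle the terms before you read any energy: what follows is electronic energy at B3LYP-D3(BJ)/def2-SVP in the gas phase wherever nothing else is named, with each barrier counted from the complex of the two partners. When you follow the bonds, by bond order is meant the Wiberg bond order in the IAO basis, by charge the IAO charge.

Take a point on the climb, and keep your eye on C9-C2 and C5-C3. At 26% of the stretch of the path in which the bonds change the electronic energy at B3LYP-D3(BJ)/def2-SVP in the gas phase is 18.6 kcal/mol above the complex of the two partners, with C9-C2 at 2.32 Å (bond order 0.16), C5-C3 at 2.43 Å (0.13).

Where does the top of the path lie? The transition state comes at 53% of the stretch of the path in which the bonds change. The blind forecast that the transition state would be central holds: judged by how far the bond changes have come, the transition state is central.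

How high is that top? The calculation arrives at a barrier in electronic energy above the complex of the two partners at B3LYP-D3(BJ)/def2-SVP in the gas phase that comes to 25.6 kcal/mol. Right beside it stands a barrier in electronic energy above the complex of the two partners at ωB97M-V/def2-TZVP//B3LYP-D3(BJ)/def2-SVP in the gas phase that comes to 26.7 kcal/mol. On the height, the blind forecast of 23.0 kcal/mol for the barrier in electronic energy above the complex of the two partners at B3LYP-D3(BJ)/def2-SVP in the gas phase lies 2.6 kcal/mol under the calculated value.

Do the two new bonds change together or one after the other? Look at the midpoint of each change: C9-C2 reaches half of its change at 54% of the stretch of the path in which the bonds change, and C5-C3 reaches half of its change at 60% of that stretch. The blind forecast that C9-C2 would change before C5-C3 along the path has the numbers leaning in its favour: they put C9-C2 ahead, though not by enough on every measure for a firm call.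

Now move past the top towards the product end and look at the same two contacts once more. At 97% of the stretch of the path in which the bonds change the electronic energy at B3LYP-D3(BJ)/def2-SVP in the gas phase is 0.3 kcal/mol above the complex of the two partners, with C9-C2 at 1.63 Å (bond order 0.90), C5-C3 at 1.73 Å (0.85).

What remains is the shape of the whole path, and how many stages you count along it. The blind forecast that the path would run in one stage holds: the path has a single stage.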